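Start with what a synthetic chemist would sketch on the bench pad. Both reactions use the same furan, `CS[c:2]1[cH:1][cH:3][cH:4]o1`, with the methylthio group on C2, a ring carbon that takes a new bond. C4, the other carbon next to the ring oxygen, carries a hydrogen. The aldehyde partner is `O=Cc1ccccc1Cl` in the 2-chlorophenyl member and `N#Cc1cccc(C=O)c1` in the 3-cyanophenyl member. Drawn out with atom labels, the 2-chlorophenyl reaction is `CS[c:2]1o[cH:4][cH:3][cH:1]1.Clc1ccccc1[CH:7]=[O:8]>>CS[C@@:2]12O[C@@H:4]([CH:3]=[CH:1]1)[C@@H:7](c1ccccc1Cl)[O:8]2`.

Two bonds form, C4-C7 and C2-O8. C7-O8 drops to a single bond. Inside the furan, C3-C1 rises to a double bond, while C1-C2 and C4-C3 drop to single bonds. At the transition state the reacting atoms form a ring of six atoms, in the endo shape.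

The one change is the aryl group on C7, an atom that gains a bond. The chlorine stands on the ring carbon next to the one holding C7. The cyano group stands one ring position further off.

The forecaster reasoned that the cyano group would pull electron density away from the carbonyl. It expected this to make C7 a better acceptor for the furan. The chloro group was thought to withdraw less strongly. The forecaster pictured the chlorine beside C7 being pushed toward the furan and its sulfur group, and it expected that to raise the energy of the approach. The forecaster concluded that the 3-cyanophenyl member would have the lower barrier. It also guessed the size of the gap between the two barriers.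

Energies are given in electronic energy at ωB97M-V/def2-TZVP//B3LYP-D3(BJ)/def2-SVP in the gas phase and a barrier is counted from the separated molecules, unless something else is named. The blind forecast that the 3-cyanophenyl member would have the lower barrier does not hold: the barrier in electronic energy above the separated molecules at ωB97M-V/def2-TZVP//B3LYP-D3(BJ)/def2-SVP in the gas phase for the 3-cyanophenyl member, 19.3 kcal/mol, is higher than that for the 2-chlorophenyl member, 18.1 kcal/mol. Concerning the gap, the blind forecast of 2.0 kcal/mol for the gap by which the 3-cyanophenyl member would lie below the other, both barriers taken in electronic energy above the separated molecules at ωB97M-V/def2-TZVP//B3LYP-D3(BJ)/def2-SVP in the gas phase, came out 3.2 kcal/mol too large. Going from one member to the other, the barrier in electronic energy above the separated molecules at ωB97M-V/def2-TZVP//B3LYP-D3(BJ)/def2-SVP in the gas phase of the 3-cyanophenyl member lies 1.2 kcal/mol above that of the 2-chlorophenyl member.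

Now to the transition states themselves. By bond order is meant the Wiberg bond order in the IAO basis, at B3LYP-D3(BJ)/def2-SVP. The changed group hangs on C7. The bond to ask about next is C4-C7, and then C2-O8. The two members are about the same in the C4-C7 distance, the C2-O8 distance, the share of its change in bond order that C4-C7 has made and the share of its change in bond order that C2-O8 has made, all at the transition state. Within each member the two new bonds can be compared: C4-C7 is further along than C2-O8 at the transition state of the 2-chlorophenyl member, and at the transition state of the 3-cyanophenyl member, C2-O8 is less advanced than C4-C7. Along the path, the transition state is central in both members.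

As for where the step ends, the reaction energy in electronic energy between the separate, relaxed molecules of the two sides at ωB97M-V/def2-TZVP//B3LYP-D3(BJ)/def2-SVP in the gas phase for the 3-cyanophenyl member, 1.9 kcal/mol, is higher than that for the 2-chlorophenyl member, 0.2 kcal/mol. A second pair of barriers closes the comparison: the barrier in electronic energy above the separated molecules at B3LYP-D3(BJ)/def2-SVP in the gas phase for the 3-cyanophenyl member, 18.0 kcal/mol, is higher than that for the 2-chlorophenyl member, 16.7 kcal/mol.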